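`C[C:2](C)=[CH2:3].[H]/N=[C:7](\C)[O:8]O`

Start with what sits on the reacting atoms. In the alkene, C2 carries two methyl groups and C3 is a bare methylene end, with a double bond between them. In the other partner, C7 carries a methyl group and a nitrogen double-bonded to it, and that nitrogen bears one hydrogen. C7 also holds O8, and O8 is tied to a second oxygen that ends in a hydrogen. The reaction as drawn is `C[C:2](C)=[CH2:3].[H]/N=[C:7](\C)[O:8]O>>[H]/N=[C:7](\C)[CH2:3][C:2](C)(C)[O:8]O`.

Reading the two sides against each other, the methyl group and the nitrogen stay on C7, and the two methyl groups stay on C2. The outer oxygen stays on O8. Two bonds form, C7-C3 and O8-C2. One bond breaks, C7-O8. C2-C3 drops to a single bond. At the transition state C7, C3, C2 and O8 form a ring of four atoms, so O8 moves from one carbon to the other inside that ring.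

What would a chemist make of this with only the drawing in hand? The forecaster reasoned that a four-centre shift would be costly because the orbitals could not align well. It thought several bonds would have to be partly made at once. It judged that this and the carbon-oxygen bond to be broken would set the height of the barrier.

The forecaster assumed that the two methyl groups on C2 would stabilise positive charge there. It reasoned that this charge would tolerate a late arrival of the oxygen. It argued that a tetrahedral C7 would want to shed O8 early. It concluded that the loosening of C7-O8 would run ahead of the closing of O8-C2.

It pictured a path in two stages: C7 would bond to C3, and then O8 would swing across from C7 to C2. The forecaster judged that the stage joining the two carbons would be the demanding one. It expected the transition state to sit in a central position.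

Now for the calculation. Energies are given in electronic energy at B3LYP-D3(BJ)/def2-SVP in the gas phase, unless something else is named, and a barrier is counted from the complex of the two partners. Bond orders are Wiberg bond orders in the IAO basis and charges are IAO charges.

Three contacts in the ring deserve attention: the gap between C7 and C3, the gap between O8 and C2, and the bond that joins C7 to O8. Here is where they stand on the way up: 1% into the stretch of the path in which the bonds change, the electronic energy at B3LYP-D3(BJ)/def2-SVP in the gas phase stands at 19.0 kcal/mol above the complex of the two partners; C7-C3 is 2.51 Å long (bond order 0.05), O8-C2 is 2.33 Å long (0.03), C7-O8 is 1.41 Å long (0.92).

How high is the top of the climb? For that summit the calculation gives a 53.1 kcal/mol barrier in electronic energy above the complex of the two partners at B3LYP-D3(BJ)/def2-SVP in the gas phase. Beside it stands a 56.6 kcal/mol barrier in electronic energy above the complex of the two partners at ωB97M-V/def2-TZVP//B3LYP-D3(BJ)/def2-SVP in the gas phase. On the height of the summit, the blind forecast of 33.0 kcal/mol for the barrier in electronic energy above the complex of the two partners at B3LYP-D3(BJ)/def2-SVP in the gas phase lies 20.1 kcal/mol under the calculated value.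

Where along the path does the summit lie? The transition state lies at 46% of the stretch of the path in which the bonds change. The blind forecast that the transition state would be central holds: judged by how far the bond changes have come, the transition state is central.

Do the bonds change one after the other, or all at once? Each bond can be timed by the moment it reaches the midpoint of its change. C7-C3 reaches half of its change at 39% of the stretch of the path in which the bonds change. C7-O8 reaches half of its change at 52% of that stretch, and O8-C2 reaches half of its change at 54% of that stretch. Turning to the two oxygen bonds, the blind forecast that C7-O8 would change before O8-C2 along the path does not hold: along the path C7-O8 and O8-C2 change together. The forecast that the path would run in two stages does not hold: the path has a single stage.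

And how do the bonds stand against each other at the summit? At the transition state, O8-C2 is less advanced than C7-C3, and at the transition state, C7-O8 is less advanced than C7-C3. At the transition state, C7-O8 and O8-C2 are about equally far along.

Now look once more at the same three contacts in the ring, this time on the far side of the summit. 100% into the stretch of the path in which the bonds change, the electronic energy at B3LYP-D3(BJ)/def2-SVP in the gas phase stands at 17.0 kcal/mol above the complex of the two partners; C7-C3 is 1.54 Å long (bond order 0.97), O8-C2 is 1.50 Å long (0.86), C7-O8 is 2.10 Å long (0.08). The point at 100% of that stretch is not the path's end: its energy stands 30.3 kcal/mol above the minimum at the product end of the path. The step as a whole comes out with a reaction energy of -13.3 kcal/mol in electronic energy between the minima at the two ends of the path at B3LYP-D3(BJ)/def2-SVP in the gas phase.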